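`COc1ccc([C:9](=O)[O:4]/[CH:3]=[N:2]/C)cc1`

Notes to self on this one. On the left, C9 is a carbonyl carbon: it carries its doubly bonded oxygen, a benzene ring and O4. The ring has a methoxy group para to the carbon bearing C9. O4 links C9 to C3, C3 carries one hydrogen and a double bond to N2, and N2 carries a methyl group besides. Written out, the step is `COc1ccc([C:9](=O)[O:4]/[CH:3]=[N:2]/C)cc1>>COc1ccc([C:9](=O)[N:2](C)[CH:3]=[O:4])cc1`. The step drawn here, read from left to right, is a Mumm rearrangement.

One molecule goes in and one comes out, with the same atoms on both sides, and neither structure carries a formal charge. Along the chain of the reactant, C9, O4, C3 and N2 stand in that sequence, which puts N2 three bonds from C9. Four bonds change between these four atoms. At C9, N2-C9 forms and O4-C9 breaks, so the carbonyl carbon swaps one neighbour for another and keeps its carbonyl oxygen and its ring. Between the other two pairs, C3-O4 rises to a double bond and C3-N2 drops to a single bond. The methoxy group, the methyl group on N2 and the hydrogen on C3 stay where they are drawn.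

New in the product is the amide link at N2, which now bears three carbons: the methyl carbon, C3 and C9. C3 is now a formyl carbon, with O4 as its carbonyl oxygen.

The geometries come from B3LYP-D3(BJ)/def2-SVP; the barriers, electronic energies in the gas phase, count from the reactant at its lowest located minimum. Between B3LYP-D3(BJ)/def2-SVP and B3LYP-D3(BJ)/def2-TZVP this step's barrier moves by -0.9 kcal/mol: from 23.2 kcal/mol to 22.3 kcal/mol. For that change the class's median is -0.1 kcal/mol over 110 steps computed alike; eight of ten lie between -0.6 kcal/mol and +0.5 kcal/mol; this step lies under the lower end of that span. Between B3LYP-D3(BJ)/def2-SVP and B3LYP-D3(BJ)/def2-TZVP the class's median move is small, -0.1 kcal/mol: on a next step of this class computed alike it is the allowance that counts: 0.6 kcal/mol around the barrier at B3LYP-D3(BJ)/def2-SVP with the median added, as in eight of ten or more of these steps. This step's own sum, 23.1 kcal/mol, misses its barrier at B3LYP-D3(BJ)/def2-TZVP by 0.8 kcal/mol: more than the allowance; without the median added the miss is 0.9 kcal/mol; this step is one of the 110 steps counted.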